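Reading the drawing of `N#Cc1cccc([C:1]#[N+:5][CH-:4][C:8](C(F)(F)F)=[CH2:7])c1>>N#Cc1cccc([C:1]2=[N:5][CH:4]=[C:8](C(F)(F)F)[CH2:7]2)c1` atom by atom. C1 carries the benzene ring, which has a cyano group of its own, and it is tied to N5 by a bond drawn triple. N5 bears the formal plus charge, and C4 next to it bears the formal minus charge and one hydrogen. C8 carries the trifluoromethyl group and is drawn double to C7, a methylene end. So the chain runs C1, N5, C4, C8, C7, and its two ends are the atoms that have to meet.

As drawn, from left to right, this step is a 1,5-electrocyclisation of a C-vinyl nitrile ylide.

The product holds a five-membered ring. C1-C7 is the new bond. C4-C8 rises to a double bond and C8-C7 drops to a single bond. C1-N5 is drawn double on the product side. The cyano group and the trifluoromethyl group come through as drawn.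

Open questions for these notes: what number does "the barrier" of this one saddle point get? How far does it move when the level changes on the same geometries? How far does it move when a continuum medium goes in? And where does the step lead?

Convention first: unless the sentence names something else, read every energy as electronic energy at ωB97M-V/def2-TZVP on geometries from B3LYP-D3(BJ)/def2-SVP in the gas phase and every barrier as measured from the reactant at its lowest located minimum. The saddle point of this step sits at a barrier of 9.5 kcal/mol at ωB97M-V/def2-TZVP//B3LYP-D3(BJ)/def2-SVP in the gas phase, in electronic energy, above the reactant at its lowest located minimum.

Now the other levels. Level after level on the same structures (the saddle point and the minima on both sides, from B3LYP-D3(BJ)/def2-SVP), the barrier in electronic energy above the reactant at its lowest located minimum in the gas phase reads 13.2 kcal/mol at B3LYP-D3(BJ)/def2-SVP, 12.9 kcal/mol at B3LYP/6-31G(d), 11.9 kcal/mol at B3LYP-D3(BJ)/6-31G(d), 10.6 kcal/mol at ωB97X-D/6-311+G(d,p) and 9.5 kcal/mol at ωB97M-V/def2-TZVP.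

Each of these can be set against the value from the level that produced the geometries. Going through them one at a time, from B3LYP-D3(BJ)/def2-SVP to B3LYP/6-31G(d)//B3LYP-D3(BJ)/def2-SVP the barrier, counted from the reactant at its lowest located minimum, moves by 0.3 kcal/mol: the two values count as about the same; both barriers are in electronic energy in the gas phase. Next in line, from B3LYP-D3(BJ)/def2-SVP to B3LYP-D3(BJ)/6-31G(d)//B3LYP-D3(BJ)/def2-SVP the barrier, counted from the reactant at its lowest located minimum, falls by 1.3 kcal/mol; both barriers are in electronic energy in the gas phase. And for the last of the three, from B3LYP-D3(BJ)/def2-SVP to ωB97X-D/6-311+G(d,p)//B3LYP-D3(BJ)/def2-SVP the barrier, counted from the reactant at its lowest located minimum, falls by 2.6 kcal/mol; both barriers are in electronic energy in the gas phase.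

What happens once a continuum surrounds the molecule? With the conductor-like model, the barrier, counted from the reactant at its lowest located minimum, moves by 0.5 kcal/mol on the way from the gas phase into a conductor-like polarizable continuum model of acetonitrile, at B3LYP-D3(BJ)/def2-SVP, in electronic energy: the two values count as about the same. In the second model of that solvent, the barrier, counted from the reactant at its lowest located minimum, moves by 0.4 kcal/mol on the way from the gas phase into the SMD (solvation model based on density) continuum model of acetonitrile, at B3LYP-D3(BJ)/def2-SVP, in electronic energy: the two values count as about the same. Switching solvent, the barrier, counted from the reactant at its lowest located minimum, moves by 0.3 kcal/mol on the way from the gas phase into a conductor-like polarizable continuum model of toluene, at B3LYP-D3(BJ)/def2-SVP, in electronic energy: the two values count as about the same. And with its second model, the barrier, counted from the reactant at its lowest located minimum, moves by 0.2 kcal/mol on the way from the gas phase into the SMD (solvation model based on density) continuum model of toluene, at B3LYP-D3(BJ)/def2-SVP, in electronic energy: the two values count as about the same.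

Last question: where does the step lead? The step carries a -44.9 kcal/mol reaction energy at B3LYP-D3(BJ)/def2-SVP in the gas phase, in electronic energy, between the minima at the two ends of the path. The calculation also gives a -52.6 kcal/mol reaction energy at ωB97M-V/def2-TZVP//B3LYP-D3(BJ)/def2-SVP in the gas phase, in electronic energy, between the minima at the two ends of the path.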